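`C[Si](C)(C)/[CH:8]=[CH:9]/[CH2:7][B:3](Cl)Cl>>C[Si](C)(C)[C@H:8]([CH:9]=[CH2:7])[B:3](Cl)Cl` and `Fc1cccc(/[CH:8]=[CH:9]/[CH2:7][B:3](Cl)Cl)c1>>Fc1cccc([C@H:8]([CH:9]=[CH2:7])[B:3](Cl)Cl)c1`

The pair shown is made of two reactions of a single class: from left to right as drawn, a 1,3-borotropic shift of an allylboron compound each time.

Both reactions share one core: a boron atom, B3, bearing two chlorine atoms, and a chain of three carbon atoms, C7, C9 and C8. On the left-hand side of each reaction, B3 is bonded to the methylene carbon C7, and C9 and C8 are the two carbons of a trans alkene. On the right-hand side, B3 is bonded to C8, and C7 is the terminal methylene carbon of a vinyl group on C8. Between the two sides, B3-C8 forms and B3-C7 breaks. C7-C9 rises to a double bond, and C9-C8 drops to a single bond. One group distinguishes the two reactions. In the trimethylsilyl member it is a silicon atom carrying three methyl groups, and in the 3-fluorophenyl member it is a benzene ring with a fluorine atom meta to the ring carbon bonded to C8. On each side this group is attached directly to C8, an atom whose bonds change: an alkene carbon on the left-hand side, the boron-bearing carbon on the right-hand side. The fluorine atom of the 3-fluorophenyl member stands further off, on the ring.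

Only the medium changes; the reaction energies stay electronic and at B3LYP-D3(BJ)/def2-SVP; right-hand side less left-hand side, taken between the reactant and the product, each at its lowest located minimum: that is either member's reaction energy; two reaction energies within 1.0 kcal/mol of each other are too close to call; otherwise the more negative one is named as the lower; the structures of reactants and products were optimised once, in the gas phase, and both media use them. For the reaction energy in the gas phase the calculation returns -5.6 kcal/mol for the trimethylsilyl member and 5.9 kcal/mol for the 3-fluorophenyl member: a difference of 11.5 kcal/mol, and the trimethylsilyl member lies lower. In a conductor-like polarizable continuum model of acetonitrile, -5.9 kcal/mol is computed as the reaction energy of the trimethylsilyl member, 6.3 kcal/mol as that of the 3-fluorophenyl member: the trimethylsilyl member is lower in reaction energy by 12.2 kcal/mol. Subtracting the trimethylsilyl member's reaction energy from the 3-fluorophenyl member's gives the energy of a formal exchange: the 3-fluorophenyl member's reaction forwards, the trimethylsilyl member's backwards. The trimethylsilyl member's reaction energy shifts by -0.3 kcal/mol between the gas phase and the conductor-like model of acetonitrile; the 3-fluorophenyl member's shifts by +0.4 kcal/mol; the difference between the two changes by 0.7 kcal/mol, from +11.5 kcal/mol to +12.2 kcal/mol. Within the class (88 counted pairs from 89 reactions), the median sizes are 0.3 kcal/mol for the shift of a reaction energy and 0.4 kcal/mol for the change of a difference; in eight pairs out of ten the change stays at 0.7 kcal/mol or less; a lower member is named in the gas phase in 69 pairs; in the conductor-like model of acetonitrile that member stays lower in 68, gives way in none, and the call is too close in 1; this pair is part of that count. If the pair is a new one of this class, take the difference in the conductor-like model of acetonitrile to be its value in the gas phase: within 0.7 kcal/mol of that value eight times out of ten; in 68 of the 69 ranked pairs the lower member stays the same; for a single reaction energy the median shift, 0.3 kcal/mol, is not above the 0.4 kcal/mol by which a difference changes; the counts compare one setting with the other and give no verdict on the continuum model. In this pair the difference changes by 0.7 kcal/mol, within the rule's 0.7 kcal/mol; the ranking is the same both times: the trimethylsilyl member lies lower in the gas phase and in the conductor-like model of acetonitrile.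

How often such an estimate holds was counted on some computed cases of the class; for further cases it may hold less often.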